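Reading `CC[C@:4]1(c2ccc(C(C)=O)cc2)[CH2:1][C:7](=O)[O:2]1>>CC[C:4](c1ccc(C(C)=O)cc1)=[O:2].O=[C:7]=[CH2:1]` from left to right, the bonds that have to break are C1-C4 and O2-C7, and no bond forms between atoms that stand apart in the reactant. The step drawn here, read from left to right, is a [2+2] cycloreversion of a beta-lactone to a ketene and a carbonyl compound.

The reactant, `CC[C@:4]1(c2ccc(C(C)=O)cc2)[CH2:1][C:7](=O)[O:2]1`, is built on a ring of four atoms: C4, C1, C7 and O2 in that order, with O2 closing back onto C4. C1 is a plain methylene carbon, carrying two hydrogens between C4 and C7. C7 is the carbonyl carbon of the lactone: it holds a doubly bonded oxygen outside the ring and a single bond to the ring oxygen O2. C4 carries no hydrogen. Beyond C1 and O2 it bears an ethyl group and a benzene ring, and it is the one stereocentre of the molecule. That benzene ring carries an acetyl group para to C4, and the carbonyl of this acetyl group stays out of the list of changing bonds.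

The two bonds that break lie on opposite sides of the ring, and two molecules come away from it. C4-O2 rises to a double bond, and C1-C7 rises to a double bond. One product is `CC[C:4](=[O:2])c1ccc(C(C)=O)cc1`, in which C4 is a ketone carbon bearing the ethyl group, the benzene ring and O2, with its stereocentre gone. The other is the ketene `[CH2:1]=[C:7]=O`, in which C7 bears C1 and its own oxygen through two double bonds and C1 is a methylene end.

Gas phase, electronic energies, barriers from the reactant at its lowest located minimum; the geometries come from B3LYP-D3(BJ)/def2-SVP. 48.2 kcal/mol at B3LYP-D3(BJ)/def2-SVP, 45.5 kcal/mol at B3LYP-D3(BJ)/def2-TZVP: this step's barrier moves by -2.7 kcal/mol between the two. In its class, 161 steps computed alike, the same change comes to -2.7 kcal/mol in the median and to between -3.6 kcal/mol and -2.3 kcal/mol in eight of ten: this step lies inside that span. In eight of ten or more of these steps the class's median, added to the barrier at B3LYP-D3(BJ)/def2-SVP, gave the barrier at B3LYP-D3(BJ)/def2-TZVP to within 0.9 kcal/mol: on a next step of the class computed alike allow for that much. For this step the sum is 45.5 kcal/mol and the barrier at B3LYP-D3(BJ)/def2-TZVP 45.5 kcal/mol: 0.0 kcal/mol apart, within the allowance. On the same geometries the more reliable ωB97M-V/def2-TZVP gives this step a barrier of 55.3 kcal/mol.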